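The forecaster's first thought on seeing the structures was that a dipole would add across an alkyne and close a ring in a single move. Let me take you through how it went on from there, and then through what the calculation has to say.

Look at what is drawn. The full change is `CC(=O)[N-:1][N+:7](C)=[CH2:5].C[C:8]#[C:9]C(F)(F)F>>CC(=O)[N:1]1[N:7](C)[CH2:5][C:8](C)=[C:9]1C(F)(F)F`. To fix the names, partner A is `[CH2:5]=[N+:7](C)[N-:1]C(C)=O`, which bears N1, C5 and N7, and partner B is `C[C:8]#[C:9]C(F)(F)F`, which bears C8 and C9. In partner A the nitrogen N1 carries a formal negative charge and an acetyl group, N7 carries a formal positive charge and a methyl group, and C5 is a methylene end. In partner B a trifluoromethyl group stands on C9 and a methyl group on C8. What has to happen? C5-C8 forms, N1-C9 forms, and the product `CC(=O)N1C(C(F)(F)F)=C(C)CN1C` holds a five-membered ring.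

Now the reasoning. The forecaster reasoned that the acetyl group would pull density away from N1 and bring the frontier orbitals of the dipole down. It reasoned that the trifluoromethyl group would bring down the empty orbital of the alkyne, and that the two partners should therefore be a reasonably matched pair. On the barrier, the forecaster argued that the electronic part should be moderate, and that the freedom of motion given up on leaving the complex would add to it in free energy. For the distances, the forecaster assumed that the new carbon-carbon contact would have the length typical of cycloadditions of this kind, and that the carbon-nitrogen contact would be somewhat longer. How would the saddle point look? The forecaster judged that the forming bonds would stand roughly midway between nonbonded and bonded with the alkyne only partly bent, so it expected a central transition state.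

That is the forecast; now you can go through the calculation item by item, geometry to begin with. How long is the carbon-carbon contact? The optimised saddle point has C5-C8 at 2.24 Å at the transition state. On that distance, the forecast of 2.20 Å for C5-C8 came out 0.04 Å too short, which counts as a hit. The other contact comes next: the same structure shows N1-C9 at 2.35 Å. The forecast of 2.45 Å for N1-C9 came out 0.10 Å too long, which counts as a hit. For scale, the ring once closed has C5-C8 at 1.52 Å at the product end of the path and N1-C9 at 1.42 Å.

How far have the bonds come at that point? You need a convention before you can say: by bond order is meant the Wiberg bond order in the IAO basis, by charge the IAO charge, at B3LYP-D3(BJ)/def2-SVP. With it, C5-C8 stands at 28% of its change in bond order at the transition state, and N1-C9 stands at 21% of its change in bond order. In the calculation, the two forming bonds have made 25% of their change in bond order on average. As to the shape of the path, along the path the bonds change in one stage. Where on the path does the saddle point stand, then? Here the blind forecast that the transition state would be central does not hold: the transition state is early.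

Does charge move between the partners on the way? It does: partner A has given up 0.09 e of charge at the transition state.

Last, the energies, and again a convention comes in front of them: what follows is free energy (harmonic, 1 atm) at PBE0-D3(BJ)/def2-TZVP on geometries from B3LYP-D3(BJ)/def2-SVP in the gas phase wherever nothing else is named, with each barrier counted from the complex of the two partners. Where does the path end? The calculation finds a reaction energy in free energy (harmonic, 1 atm) between the minima at the two ends of the path at PBE0-D3(BJ)/def2-TZVP//B3LYP-D3(BJ)/def2-SVP in the gas phase that comes to -51.7 kcal/mol. And how high is the climb out of the complex? Computed on those geometries, the step has a 13.6 kcal/mol barrier in free energy (harmonic, 1 atm) above the complex of the two partners at PBE0-D3(BJ)/def2-TZVP//B3LYP-D3(BJ)/def2-SVP in the gas phase. Regarding this height, the blind forecast of 24.0 kcal/mol for the barrier in free energy (harmonic, 1 atm) above the complex of the two partners at PBE0-D3(BJ)/def2-TZVP//B3LYP-D3(BJ)/def2-SVP in the gas phase came out 10.4 kcal/mol too high.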